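Student: How high is the barrier for this ring closure, and how does the number depend on the level at which it is evaluated?

Tutor: Let us start with what the drawn structures tell us. The first reactant is `C[N-:6][N+:7]#[C:3]C(F)(F)F`. Its reacting atoms are C3, N7 and N6 in a row. C3 carries the trifluoromethyl group and is drawn with a triple bond to N7, which bears a formal positive charge. N6 bears the formal negative charge and a methyl group. The second reactant is `C[CH:4]=[CH2:5]`, where C4 carries a methyl group and C5 is the methylene end of the double bond.

Now look at the product, `C[N:6]1[N:7]=[C:3](C(F)(F)F)[C@@H:4](C)[CH2:5]1`. Two bonds form: C3-C4 forms and N6-C5 forms. This places the carbon with the trifluoromethyl group next to the carbon with the methyl group, and the methylene end next to the methylated nitrogen. As drawn, C4-C5 drops to a single bond, and the triple bond between C3 and N7 is drawn as a double bond in the product. At the saddle point the reacting atoms form a ring of five atoms.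

Which energy does it take to bring the two molecules to that saddle point? To speak about energies we need a convention: what follows is electronic energy at B3LYP-D3(BJ)/def2-SVP in the gas phase wherever nothing else is named, with each barrier counted from the separated molecules. The saddle point and the minima on both sides were optimised at that level, and every other level is a single point on those same structures. For the geometry's own level the calculation finds a barrier of 2.7 kcal/mol in electronic energy above the separated molecules at B3LYP-D3(BJ)/def2-SVP in the gas phase. Across the whole step there is a reaction energy in electronic energy between the separate, relaxed molecules of the two sides at B3LYP-D3(BJ)/def2-SVP in the gas phase that comes to -70.5 kcal/mol.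

What do the other two levels give? With one of them, the result is a barrier of 7.8 kcal/mol in electronic energy above the separated molecules at ωB97M-V/def2-TZVP//B3LYP-D3(BJ)/def2-SVP in the gas phase. Set against the starting level, going from B3LYP-D3(BJ)/def2-SVP to ωB97M-V/def2-TZVP//B3LYP-D3(BJ)/def2-SVP, in electronic energy in the gas phase, raises the barrier, counted from the separated molecules, by 5.1 kcal/mol. For the step as a whole this level has a reaction energy in electronic energy between the separate, relaxed molecules of the two sides at ωB97M-V/def2-TZVP//B3LYP-D3(BJ)/def2-SVP in the gas phase that comes to -74.2 kcal/mol.

With the other, the computed value is a barrier of 8.9 kcal/mol in electronic energy above the separated molecules at ωB97X-D/def2-TZVP//B3LYP-D3(BJ)/def2-SVP in the gas phase. Here going from B3LYP-D3(BJ)/def2-SVP to ωB97X-D/def2-TZVP//B3LYP-D3(BJ)/def2-SVP, in electronic energy in the gas phase, raises the barrier, counted from the separated molecules, by 6.2 kcal/mol. The step as a whole comes with a reaction energy in electronic energy between the separate, relaxed molecules of the two sides at ωB97X-D/def2-TZVP//B3LYP-D3(BJ)/def2-SVP in the gas phase that comes to -71.7 kcal/mol.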